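`Cl[C:2]([CH:6]=[CH2:7])=[CH2:5].C[C:1]([N+](=O)[O-])=[CH2:3]`

Two new single bonds have to be made: C7-C3 forms and C5-C1 forms. They join the diene `[CH2:7]=[CH:6][C:2](=[CH2:5])Cl` through its methylene ends C7 and C5 to the nitroalkene `[CH2:3]=[C:1](C)[N+](=O)[O-]`, in which C1 bears the methyl and the nitro group and C3 is a methylene carbon. Within the diene, C7-C6 drops to a single bond, C2-C5 drops to a single bond, and C6-C2 rises to a double bond; in the alkene, C3-C1 drops to a single bond. The product `C[C@:1]1([N+](=O)[O-])[CH2:3][CH2:7][CH:6]=[C:2](Cl)[CH2:5]1` is a cyclohexene with chlorine on C2. At the saddle point the reacting atoms form a ring of six atoms, in the endo arrangement. How high does this saddle point lie, and which number is meant by its barrier? A convention is needed at this point: barriers are counted from the separated molecules; unless something else is named they are given in electronic energy, in the gas phase, at ωB97M-V/def2-TZVP//B3LYP-D3(BJ)/def2-SVP. On that footing the calculation finds a barrier in electronic energy above the separated molecules at ωB97M-V/def2-TZVP//B3LYP-D3(BJ)/def2-SVP in the gas phase that comes to 18.6 kcal/mol. What becomes of this value as the kind of energy is changed? With the vibrational ground state included, the result is a barrier in electronic energy with zero-point energy above the separated molecules at ωB97M-V/def2-TZVP//B3LYP-D3(BJ)/def2-SVP in the gas phase that comes to 20.3 kcal/mol. The thermal terms then lead to a barrier in enthalpy above the separated molecules at ωB97M-V/def2-TZVP//B3LYP-D3(BJ)/def2-SVP in the gas phase that comes to 19.5 kcal/mol. The next kind of energy yields a barrier in free energy (harmonic, 1 atm) above the separated molecules at ωB97M-V/def2-TZVP//B3LYP-D3(BJ)/def2-SVP in the gas phase that comes to 34.0 kcal/mol. Soft vibrations can be handled in another way. In the treatment after Grimme, the entropy of every vibration is placed between that of a harmonic oscillator and that of a free rotor, moving toward the rotor as the vibration softens, while zero-point energy and enthalpy stay harmonic. For this saddle point it produces a barrier in free energy (low modes after Grimme, 1 atm) above the separated molecules at ωB97M-V/def2-TZVP//B3LYP-D3(BJ)/def2-SVP in the gas phase that comes to 34.2 kcal/mol. What does the choice of standard state do? The harmonic count now comes out as a barrier in free energy (harmonic, 1 M) above the separated molecules at ωB97M-V/def2-TZVP//B3LYP-D3(BJ)/def2-SVP in the gas phase that comes to 32.1 kcal/mol, and the count after Grimme has a barrier in free energy (low modes after Grimme, 1 M) above the separated molecules at ωB97M-V/def2-TZVP//B3LYP-D3(BJ)/def2-SVP in the gas phase that comes to 32.3 kcal/mol. From where is the climb counted? A second starting point exists for the same saddle point, which then has a barrier in electronic energy above the complex of the two partners at ωB97M-V/def2-TZVP//B3LYP-D3(BJ)/def2-SVP in the gas phase that comes to 20.4 kcal/mol. The corresponding free energy is a barrier in free energy (harmonic, 1 M) above the complex of the two partners at ωB97M-V/def2-TZVP//B3LYP-D3(BJ)/def2-SVP in the gas phase that comes to 25.4 kcal/mol. How far apart do the two starting points lie? At the level of the geometry, counted from the complex of the two partners the barrier in electronic energy at B3LYP-D3(BJ)/def2-SVP in the gas phase is 2.7 kcal/mol higher than counted from the separated molecules. One caution: in a basis of this size each partner borrows the other's basis functions once the two are close, which lowers the complex and the transition state by a few kcal/mol against the separated molecules (basis-set superposition).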